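How high is the barrier for `CO[C:5]([CH:3]=[CH2:8])=[CH2:7].CC[C:4]#[C:1]C(=O)OC>>CC[C:4]1=[C:1](C(=O)OC)[CH2:8][CH:3]=[C:5](OC)[CH2:7]1`, and how far does that number depend on the level of theory?

Start with the bonds. Two new bonds form, C8-C1 and C7-C4. As drawn, no bond breaks outright. C8-C3 drops to a single bond, and C5-C7 drops to a single bond. C3-C5 rises to a double bond. C1-C4, drawn triple in the open-chain partner, is drawn double in the product. The product holds a ring of six atoms, with the ethyl group on C4, the ester group on C1 and the methoxy group on C5.

As drawn, from left to right, this step is a Diels-Alder reaction with an alkyne as the dienophile. Turning an acyl group about its bond to the alkyne carbon can give more than one saddle point, and only one of them is given here, so its barrier is not shown to be the lowest; in a check of twelve reactions of ester and ketone alkynes (b3lyp-d3bj with def2-svp, three starts each, one group turned) two or three were found, the next about as high as the lowest on ten.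

Now the energies. The saddle point and the minima on both sides were optimised at B3LYP-D3(BJ)/def2-SVP, and each further level is a single point on those geometries. What does the climb to the saddle point cost at each level, what reaction energy comes with it, and how far does each barrier lie from the starting value? The level is B3LYP-D3(BJ)/def2-SVP in the gas phase, the energies are given in electronic energy and a barrier is counted from the separated molecules, unless something else is named.

The calculation begins with a barrier of 15.8 kcal/mol above the separated molecules, in electronic energy at B3LYP-D3(BJ)/def2-SVP in the gas phase. The overall step carries a -68.0 kcal/mol reaction energy between the separate, relaxed molecules of the two sides, in electronic energy at B3LYP-D3(BJ)/def2-SVP in the gas phase.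

The next two levels are B3LYP/6-31G(d) and B3LYP-D3(BJ)/def2-TZVP. The first of these yields a barrier of 24.1 kcal/mol above the separated molecules, in electronic energy at B3LYP/6-31G(d)//B3LYP-D3(BJ)/def2-SVP in the gas phase. For the overall step it yields a -58.3 kcal/mol reaction energy between the separate, relaxed molecules of the two sides, in electronic energy at B3LYP/6-31G(d)//B3LYP-D3(BJ)/def2-SVP in the gas phase. As for the shift, with B3LYP-D3(BJ)/def2-SVP as the reference, B3LYP/6-31G(d)//B3LYP-D3(BJ)/def2-SVP gives a barrier, counted from the separated molecules, that is 8.3 kcal/mol higher, in electronic energy in the gas phase. The second of the pair places the saddle point at a barrier of 18.4 kcal/mol above the separated molecules, in electronic energy at B3LYP-D3(BJ)/def2-TZVP//B3LYP-D3(BJ)/def2-SVP in the gas phase. Its overall step comes out as a -58.7 kcal/mol reaction energy between the separate, relaxed molecules of the two sides, in electronic energy at B3LYP-D3(BJ)/def2-TZVP//B3LYP-D3(BJ)/def2-SVP in the gas phase. Here the shift is this: with B3LYP-D3(BJ)/def2-SVP as the reference, B3LYP-D3(BJ)/def2-TZVP//B3LYP-D3(BJ)/def2-SVP gives a barrier, counted from the separated molecules, that is 2.6 kcal/mol higher, in electronic energy in the gas phase.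

Then comes M06-2X/def2-TZVP. This single point yields a barrier of 22.1 kcal/mol above the separated molecules, in electronic energy at M06-2X/def2-TZVP//B3LYP-D3(BJ)/def2-SVP in the gas phase. Beside it stands a -62.7 kcal/mol reaction energy between the separate, relaxed molecules of the two sides, in electronic energy at M06-2X/def2-TZVP//B3LYP-D3(BJ)/def2-SVP in the gas phase. For this entry, with B3LYP-D3(BJ)/def2-SVP as the reference, M06-2X/def2-TZVP//B3LYP-D3(BJ)/def2-SVP gives a barrier, counted from the separated molecules, that is 6.3 kcal/mol higher, in electronic energy in the gas phase.

The remaining pair is PBE0-D3(BJ)/def2-SVP and PBE0-D3(BJ)/def2-TZVP. The first of them has a barrier of 14.4 kcal/mol above the separated molecules, in electronic energy at PBE0-D3(BJ)/def2-SVP//B3LYP-D3(BJ)/def2-SVP in the gas phase. With it goes a -77.9 kcal/mol reaction energy between the separate, relaxed molecules of the two sides, in electronic energy at PBE0-D3(BJ)/def2-SVP//B3LYP-D3(BJ)/def2-SVP in the gas phase. In this case, with B3LYP-D3(BJ)/def2-SVP as the reference, PBE0-D3(BJ)/def2-SVP//B3LYP-D3(BJ)/def2-SVP gives a barrier, counted from the separated molecules, that is 1.4 kcal/mol lower, in electronic energy in the gas phase. The second of them has a barrier of 16.1 kcal/mol above the separated molecules, in electronic energy at PBE0-D3(BJ)/def2-TZVP//B3LYP-D3(BJ)/def2-SVP in the gas phase. Its overall step carries a -70.0 kcal/mol reaction energy between the separate, relaxed molecules of the two sides, in electronic energy at PBE0-D3(BJ)/def2-TZVP//B3LYP-D3(BJ)/def2-SVP in the gas phase. And for the final entry, with B3LYP-D3(BJ)/def2-SVP as the reference, PBE0-D3(BJ)/def2-TZVP//B3LYP-D3(BJ)/def2-SVP moves the barrier, counted from the separated molecules, by no more than 0.3 kcal/mol, in electronic energy in the gas phase: the two values count as about the same.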